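A: How high is the barrier when this sugar ring moves?

B: Take the drawing first: `[OH:8][CH2:1][C@@H:7]1[C@H:4]([C@@H:10]([C@@H:5]([OH:9])[C@H:11]([O:3][C@@H]2[C@H](CCCC2)O)[O:6]1)[O:12]C(=O)C)[O:2]C(/C=C\c1ccc(O)cc1)=O`.

A: The structures and energies stem from a neural network potential named OrbMol v2.

B: The moving ring runs C5-C11-O6-C7-C4-C10, with O6 as its ring oxygen. C11 carries O3, which links to a cyclohexane ring bearing a hydroxyl. C5 carries the free hydroxyl O9, C10 holds an acetate through O12, and C4 holds a hydroxycinnamate ester through O2. C7 carries the hydroxymethyl arm C1, and H8 is that arm's hydroxyl hydrogen.

A: C7 and C11 both flank O6, then. What does the ring do, and where do its groups stand at the start?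

B: The step is a tetrahydropyran ring moving out of its chair. In the chair, O9 on C5 is equatorial, O3 on C11 is equatorial, C1 on C7 is equatorial, O2 on C4 is equatorial and O12 on C10 is equatorial.

A: Which form does it reach?

B: From the chair the ring passes to a boat-like form.

A: Does H8 find O3 along the way?

B: In the chair the contact H8···O3 is 4.1 Å, at the saddle point 2.7 Å, in the boat-like form 1.9 Å.

A: And how deep is the pucker at each point?

B: The ring's puckering amplitude reads 0.54 Å in the transition state, against 0.56 Å in the chair and 0.71 Å in the boat-like form.

A: Now the energies?

B: Barriers count from the first minimum, in gas-phase electronic energy. The step crosses a 6.1 kcal/mol barrier. The barrier is that of one initial conformer. The step ends 2.0 kcal/mol above its start. The ring then faces a barrier of 4.1 kcal/mol for the way back.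

A: How do these energies relate to their reference level?

B: The potential imitates ωB97M-V with def2-TZVPD.

A: Does the path reach the other chair?

B: The step ends before the opposite chair, which was not calculated.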